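`FC(F)(F)c1ccc([C:9]#[CH:4])cc1.C[S:3][OH:7]>>C[S@:3](/[CH:4]=[CH:9]/c1ccc(C(F)(F)F)cc1)=[O:7]`

`FC(F)(F)[C:9]#[CH:4].C[S:3][OH:7]>>C[S@@:3](/[CH:4]=[CH:9]/C(F)(F)F)=[O:7]`

The pair shown is made of two reactions of a single class: each time, from left to right as drawn, a syn addition of a sulfenic acid to an alkyne over five centres, giving the vinyl sulfoxide.

Same in both reactions: the left-hand side holds the sulfenic acid and a terminal alkyne, and the right-hand side holds one molecule, the vinyl sulfoxide. In the acid, S3 bears a methyl group and O7, and O7 bears H7. In the alkyne, C4 is the end carbon with its own hydrogen, and C9 is the inner carbon. On the right-hand side, C4-S3 forms between the sulfur and the end carbon, and C9-H7 forms, placing the acid's hydrogen on the inner carbon. O7-H7 breaks. C9-C4 is a triple bond on the left-hand side and a double bond on the right-hand side; the sulfur-oxygen bond is drawn single on the left-hand side and double on the right-hand side. The one group changed between the two reactions sits on C9 on both sides, directly on an atom whose bonds change. In the 4-(trifluoromethyl)phenyl member it is a benzene ring bonded to C9 through one ring carbon, with a trifluoromethyl group further off, at the para position of that ring. In the trifluoromethyl member it is a trifluoromethyl group, its carbon bonded straight to C9.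

A reaction energy is, for both members, the difference between the separate, relaxed molecules of the two sides, left-hand side subtracted from right-hand side; what is compared throughout is the electronic reaction energy in the gas phase; lower means more negative or less positive, and a lower member is named only where the two differ by more than 1.0 kcal/mol; reactants and products keep the structures optimised at B3LYP-D3(BJ)/def2-SVP, at whichever level their energy is computed.

The reaction energies at B3LYP/def2-SVP are -20.7 kcal/mol (the 4-(trifluoromethyl)phenyl member) and -27.2 kcal/mol (the trifluoromethyl member), so that the trifluoromethyl member lies 6.5 kcal/mol lower.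

At B3LYP-D3(BJ)/def2-SVP the reaction energy of the 4-(trifluoromethyl)phenyl member is -26.4 kcal/mol and that of the trifluoromethyl member -32.3 kcal/mol; the difference comes to 5.9 kcal/mol, and the lower value belongs to the trifluoromethyl member.

The trifluoromethyl member's reaction energy less the 4-(trifluoromethyl)phenyl member's equals the energy of an exchange on paper, in which the trifluoromethyl member's reaction runs forwards and the 4-(trifluoromethyl)phenyl member's backwards.

The 4-(trifluoromethyl)phenyl member's reaction energy shifts by -5.7 kcal/mol between B3LYP/def2-SVP and B3LYP-D3(BJ)/def2-SVP; the trifluoromethyl member's shifts by -5.1 kcal/mol; that takes the difference from -6.5 kcal/mol to -5.9 kcal/mol: a change of 0.6 kcal/mol.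

Within the class (279 counted pairs from 200 reactions), one reaction energy shifts by 6.6 kcal/mol and a pair's difference by 0.4 kcal/mol (median sizes); in eight pairs out of ten the difference changes by 0.9 kcal/mol at most; for the 184 pairs that can be ranked at B3LYP/def2-SVP, the ranking at B3LYP-D3(BJ)/def2-SVP is the same in 170, reversed in none and too close to call in 14; this pair was itself counted for the class.

If a further pair from the class is to be judged, the difference at B3LYP/def2-SVP is kept as the estimate at B3LYP-D3(BJ)/def2-SVP, with 0.9 kcal/mol either way covering eight cases out of ten; the ranking is kept in 170 of 184 ranked pairs; a difference changes by 0.4 kcal/mol in the median, a reaction energy on its own shifts by 6.6 kcal/mol: at least twice as much; agreement between the two settings is counted; the accuracy of either level is a separate matter.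

The rule, applied to this pair, misses by 0.6 kcal/mol, within the 0.9 kcal/mol allowed; the trifluoromethyl member stays the lower member, at B3LYP/def2-SVP and at B3LYP-D3(BJ)/def2-SVP.

How often such an estimate holds was counted on some computed cases of the class; for further cases it may hold less often.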